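Class, here is the reaction as drawn: `c1cccc2CC[N:6]([C@@H](Cn3cncn3)c21)Cc1ccccc1.[CH3:5][Cl:7]>>c1ccc(C[N@@+:6]2([CH3:5])CCc3ccccc3[C@@H]2Cn2cncn2)cc1.[Cl-:7]`. In kind, the step is an SN2 attack on an alkyl halide by a tertiary amine. What was the forecaster's opening thought? The forecaster pictured N6 attacking C5 from behind while Cl7 left as chloride. The forecaster reasoned that separating the growing charges would be costly.

What should help the step? The forecaster thought the alkyl groups on N6 would make that nitrogen richer in electrons. It reasoned that the large polarisable framework would stabilise the charge on the new ammonium centre and bring the barrier down. And what should hurt it? The forecaster argued that the benzyl group on N6 and the substituted ring carbon next door would push the barrier the other way. The forecaster thought the departing chloride might also find support from the polarised triazole hydrogens and from the benzylic and ring hydrogens near N6. It reasoned that the reactants could enjoy similar contacts, which would offset part of that gain.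

The forecaster concluded with a figure for the barrier and one for each changing bond. At the saddle point, C5-Cl7 should be stretched beyond its normal length. The forming bond N6-C5 should stay longer than a normal ammonium bond. The forecaster reasoned that the groups around N6 would keep that bond from getting short.

Now, what does the calculation say? Gas-phase electronic energy is meant, measured from the complex of both partners, except where stated. The origin of coordinates and energies is OrbMol v2, a neural network potential. How high is the climb? You are looking at a 35.3 kcal/mol barrier for this step. The blind forecast of 26.0 kcal/mol for the barrier came out 9.3 kcal/mol too low. The path was followed from a single starting conformer.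

What does the saddle point look like? Its three reacting atoms give you N6-C5-Cl7 at 175° in the transition state. The charges and the Wiberg bond orders were computed with GFN2-xTB. How far have the two bonds changed? The transition state carries C5-Cl7 with a bond order of 0.49 at the saddle point alongside N6-C5 with a bond order of 0.42.

Take the breaking bond now. The reactant has C5-Cl7 measuring 1.79 Å at the path's start, and the saddle point has C5-Cl7 at 2.34 Å at the saddle. The guess of 2.42 Å for C5-Cl7 came out 0.08 Å too long. And the new bond? The product has N6-C5 at 1.50 Å at the product end of the path, and the saddle point has N6-C5 measuring 1.93 Å at the saddle. The guess of 1.98 Å for N6-C5 came out 0.05 Å too long. The potential approximates ωB97M-V/def2-TZVPD.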